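`C=C/[C:3](c1ccc(F)cc1)=[CH:1]\[CH:4]=[CH:7]/[CH3:5]`

Let us start with the chain as drawn. C3 carries a vinyl group and a fluorophenyl ring, and it has a double bond to C1. Along the chain come C1, C4 and C7, each with one hydrogen, and C4 and C7 share the second double bond of the chain. At the far end sits the methyl carbon C5, and one of its hydrogens is H5.

Here is the step on the board: `C=C/[C:3](c1ccc(F)cc1)=[CH:1]\[CH:4]=[CH:7]/[CH3:5]>>C=C[C@@H:3](c1ccc(F)cc1)/[CH:1]=[CH:4]\[CH:7]=[CH2:5]`

As drawn, from left to right, this step is a [1,5]-sigmatropic hydrogen shift.

Reading across the arrow, H5-C3 forms and H5-C5 breaks. In the same step, C1-C3 drops to a single bond, C4-C1 rises to a double bond, C7-C4 drops to a single bond and C5-C7 rises to a double bond. C3 ends up with four different groups on it.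

How high is the saddle point between these two structures? And when we say "the barrier", which kind of energy do we mean, and from where do we count?

What follows is electronic energy at ωB97M-V/def2-TZVP on geometries from B3LYP-D3(BJ)/def2-SVP in the gas phase wherever nothing else is named, with each barrier counted from the reactant at its lowest located minimum.

In the calculation, our first number is a barrier of 42.4 kcal/mol in electronic energy above the reactant at its lowest located minimum at ωB97M-V/def2-TZVP//B3LYP-D3(BJ)/def2-SVP in the gas phase. Now we go through the kinds of energy, one at a time. Next on the board comes a barrier of 39.3 kcal/mol in electronic energy with zero-point energy above the reactant at its lowest located minimum at ωB97M-V/def2-TZVP//B3LYP-D3(BJ)/def2-SVP in the gas phase. Beside it we write a barrier of 38.5 kcal/mol in enthalpy above the reactant at its lowest located minimum at ωB97M-V/def2-TZVP//B3LYP-D3(BJ)/def2-SVP in the gas phase. The free energy enters as a barrier of 40.6 kcal/mol in free energy (harmonic, 1 atm) above the reactant at its lowest located minimum at ωB97M-V/def2-TZVP//B3LYP-D3(BJ)/def2-SVP in the gas phase. Giving the low modes their own treatment, the calculation has a barrier of 40.4 kcal/mol in free energy (low modes after Grimme, 1 atm) above the reactant at its lowest located minimum at ωB97M-V/def2-TZVP//B3LYP-D3(BJ)/def2-SVP in the gas phase.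

A standard state is the reference concentration or pressure at which every species is taken to stand when its free energy is quoted.

Switching the standard state, we write a barrier of 40.6 kcal/mol in free energy (harmonic, 1 M) above the reactant at its lowest located minimum at ωB97M-V/def2-TZVP//B3LYP-D3(BJ)/def2-SVP in the gas phase. With the same switch, the treatment of the low modes gives a barrier of 40.4 kcal/mol in free energy (low modes after Grimme, 1 M) above the reactant at its lowest located minimum at ωB97M-V/def2-TZVP//B3LYP-D3(BJ)/def2-SVP in the gas phase.

Now the starting point of the count. One molecule goes in, so we have no partners to keep apart. All the barriers so far start from the reactant at its lowest located minimum. The path itself, though, has a minimum at its reactant end, and that is a starting point of its own. From there, the calculation has a barrier of 38.7 kcal/mol in electronic energy above the minimum at the reactant end of the path at ωB97M-V/def2-TZVP//B3LYP-D3(BJ)/def2-SVP in the gas phase.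

Where does the step lead?

The step has a reaction energy in electronic energy between the minima at the two ends of the path at B3LYP-D3(BJ)/def2-SVP in the gas phase that comes to 7.4 kcal/mol. It has a reaction energy in electronic energy between the minima at the two ends of the path at ωB97M-V/def2-TZVP//B3LYP-D3(BJ)/def2-SVP in the gas phase that comes to 4.9 kcal/mol.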